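`COC(=O)C[N+:8](=[CH2:5])[O-:6].FC(F)(F)[C:3]#[CH:7]`

Bonds to sort out, by label: C5-C3, O6-C7, C5-N8, C3-C7 and N8-O6, all in this reaction: `COC(=O)C[N+:8](=[CH2:5])[O-:6].FC(F)(F)[C:3]#[CH:7]>>COC(=O)C[N:8]1[CH2:5][C:3](C(F)(F)F)=[CH:7][O:6]1`. The step drawn here, read from left to right, is a 1,3-dipolar cycloaddition of a nitrone to an alkyne.

The nitrone offers a chain of three reacting atoms: C5, N8 and O6. C5 is a methylene end, double-bonded to N8. N8 carries the formal positive charge, and O6, joined to N8 by a single bond, carries the formal negative charge. The third substituent on N8 is a methylene group leading to a methyl ester; that side chain has no bond on the list of changes. The alkyne offers two reacting atoms, C3 and C7, joined by a triple bond. C3 carries the trifluoromethyl group, and C7 is the terminal carbon with its one hydrogen.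

Two bonds form. C5-C3 forms, joining the methylene end of the nitrone to the carbon with the trifluoromethyl group. O6-C7 forms, joining the nitrone oxygen to the carbon with the hydrogen. C5-N8 drops to a single bond. C3-C7 is a triple bond on the left of the arrow and a double bond on the right. N8-O6 is drawn single on both sides.

New in the product is a neutral five-membered ring of N8, C5, C3, C7 and O6: C5 is a ring methylene, the ring double bond carries the trifluoromethyl group at C3 and the hydrogen at C7, and N8 bears the ester side chain.

Both barriers are electronic energies in the gas phase, counted from the complex of the two partners, on geometries from B3LYP-D3(BJ)/def2-SVP. Counted from the separated molecules this step's barrier at B3LYP-D3(BJ)/def2-SVP is 0.0 kcal/mol: the two first bind to a complex 9.1 kcal/mol below them, and it is from that complex that the climb to the saddle point starts; so the barriers here count from it. The depth of the complex is no sharp number here: in a double-zeta basis close partners borrow each other's basis functions, and that lowers both the complex and the transition state by a few kcal/mol against the separated molecules. 9.1 kcal/mol at B3LYP-D3(BJ)/def2-SVP, 12.1 kcal/mol at ωB97M-V/def2-TZVP: this step's barrier moves by +3.0 kcal/mol between the two. Among the 230 steps of its class computed alike the median move is +2.4 kcal/mol; between +0.8 kcal/mol and +3.4 kcal/mol lie eight of ten: this step lies inside that span. The barrier at B3LYP-D3(BJ)/def2-SVP with the class's median added came within 1.6 kcal/mol of the barrier at ωB97M-V/def2-TZVP in eight of ten or more of these steps: allow for as much on a next step of the class. For this step too the sum came within the allowance: 11.5 kcal/mol, 0.6 kcal/mol from its barrier at ωB97M-V/def2-TZVP; without the median added the miss is 3.0 kcal/mol; this step is itself among the 230 steps counted.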